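`C[C:6](C)=[N:8][C:7](C)(N)[CH2:5][CH3:9]`

Begin with the ring of atoms in which the bonds change: at the saddle point, C6, N8, C7, C5, C9 and H9 form a ring of six atoms. Where do those atoms sit in the reactant? Take `[CH3:9][CH2:5][C:7](C)(N)[N:8]=[C:6](C)C`. C6 carries two methyl groups and a double bond to N8. N8 is joined to C7, and C7 carries a methyl group, an amino group and an ethyl group, made up of C5 and then C9, with H9 on C9.

What has to happen? H9 passes from C9 to C6: C6-H9 forms and C9-H9 breaks. C7-C5 breaks as well. Three bonds change their order: C5-C9 rises to a double bond, C7-N8 rises to a double bond, and C6-N8 drops to a single bond. Out come `C/C(N)=N/C(C)C` and `C=C`.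

The saddle point and the minima on both sides of it were optimised at B3LYP-D3(BJ)/def2-SVP in the gas phase. Every other level you meet today is a single point on those structures. Two questions are open. How high is the barrier at each level? And how far apart do the levels put it?

What follows is electronic energy at B3LYP-D3(BJ)/def2-SVP in the gas phase wherever nothing else is named, with each barrier counted from the minimum at the reactant end of the path. Start with the level of the geometry, where the calculation gives a barrier of 53.1 kcal/mol in electronic energy above the minimum at the reactant end of the path at B3LYP-D3(BJ)/def2-SVP in the gas phase. Now the first single point: what comes out? You get a barrier of 58.6 kcal/mol in electronic energy above the minimum at the reactant end of the path at M06-2X/def2-TZVP//B3LYP-D3(BJ)/def2-SVP in the gas phase. And the second single point? It gives you a barrier of 60.6 kcal/mol in electronic energy above the minimum at the reactant end of the path at ωB97M-V/def2-TZVP//B3LYP-D3(BJ)/def2-SVP in the gas phase.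

Now look at the two ends of the path. What separates them? The level of the geometry yields a reaction energy of 14.0 kcal/mol in electronic energy between the minima at the two ends of the path at B3LYP-D3(BJ)/def2-SVP in the gas phase. The first single point yields a reaction energy of 13.4 kcal/mol in electronic energy between the minima at the two ends of the path at M06-2X/def2-TZVP//B3LYP-D3(BJ)/def2-SVP in the gas phase. The second yields a reaction energy of 13.8 kcal/mol in electronic energy between the minima at the two ends of the path at ωB97M-V/def2-TZVP//B3LYP-D3(BJ)/def2-SVP in the gas phase.

Back to the barrier, then, with each single point set against the level of the geometry, in the same order. Going from B3LYP-D3(BJ)/def2-SVP to M06-2X/def2-TZVP//B3LYP-D3(BJ)/def2-SVP, in electronic energy in the gas phase, raises the barrier, counted from the minimum at the reactant end of the path, by 5.5 kcal/mol. And going from B3LYP-D3(BJ)/def2-SVP to ωB97M-V/def2-TZVP//B3LYP-D3(BJ)/def2-SVP, in electronic energy in the gas phase, raises the barrier, counted from the minimum at the reactant end of the path, by 7.5 kcal/mol.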